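`C[Si](C)(C)/[CH:7]=[CH:6]\[O:5][CH2:3][CH:2]=[CH2:4]`

C7-C4 has to form and O5-C3 has to break, both in the same step. Around them, C6-O5 rises to a double bond, C3-C2 rises to a double bond, C7-C6 drops to a single bond and C2-C4 drops to a single bond. Reading the chain in the reactant: C7 is bonded to C6, C6 to O5, O5 to C3, C3 to C2 and C2 to C4. Closing C7-C4 and opening O5-C3 therefore moves the three-carbon unit from O5 over to C7, now attached through C4. In the drawn product C7 has C4 and C6 as neighbours, and C6 is the aldehyde carbon.

Two reactions to compare, differing in one group. The trimethylsilyl member starts from `C[Si](C)(C)/[CH:7]=[CH:6]\[O:5][CH2:3][CH:2]=[CH2:4]`, the ethyl member from `CC/[CH:7]=[CH:6]\[O:5][CH2:3][CH:2]=[CH2:4]`. The varied group stands directly on C7, an atom that gains a bond in this step. Trimethylsilyl joins C7 through silicon, ethyl through carbon. The rest of the two reactants is identical.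

Questions for later me. What does swapping ethyl for trimethylsilyl do to the barrier? Does the swap touch only C7-C4, the bond at the changed atom, or does it reach across the chain to O5-C3? Where does the step end in each member?

Energies next. For all of them, the level is ωB97M-V/def2-TZVP//B3LYP-D3(BJ)/def2-SVP in the gas phase and the energies are given in electronic energy, unless something else is named; a barrier is counted from the reactant at its lowest located minimum. On the barrier of this step, from the ethyl member to the trimethylsilyl member the barrier in electronic energy above the reactant at its lowest located minimum at ωB97M-V/def2-TZVP//B3LYP-D3(BJ)/def2-SVP in the gas phase goes up by 2.0 kcal/mol, from 31.0 kcal/mol to 33.0 kcal/mol.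

Now the transition states. For these, bond orders are Wiberg bond orders in the IAO basis, at B3LYP-D3(BJ)/def2-SVP. In each member the calculation has the reacting atoms in a ring of six atoms, a chair. The group stands on C7. The bond to ask about is C7-C4, and then its partner O5-C3. How do those two stand against each other with ethyl on C7? O5-C3 is further along than C7-C4 at the transition state of the ethyl member. And with trimethylsilyl on C7? At the transition state of the trimethylsilyl member, C7-C4 is less advanced than O5-C3.

Next, the two members side by side: how long are C7-C4 and O5-C3, what share of their change have they made, and how evenly do they change? The two members are about the same in the C7-C4 distance, the O5-C3 distance, the mean share of their change in bond order that the two forming and breaking bonds have made and the synchronicity, all at the transition state. Where does the saddle point lie along the path? The transition state is central in both members.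

Now the far end of the step, the products `C=CC[C@H](C=O)[Si](C)(C)C` and `C=CC[C@@H](C=O)CC`. The reaction energy in electronic energy between the separate, relaxed molecules of the two sides at ωB97M-V/def2-TZVP//B3LYP-D3(BJ)/def2-SVP in the gas phase for the ethyl member, -19.0 kcal/mol, is lower than that for the trimethylsilyl member, -17.2 kcal/mol.

Last, the two barriers again, to set beside the pair noted above: the barrier in electronic energy above the reactant at its lowest located minimum at B3LYP-D3(BJ)/def2-SVP in the gas phase for the trimethylsilyl member, 27.6 kcal/mol, is higher than that for the ethyl member, 25.9 kcal/mol.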